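Look at the two molecules with me, and start with what hangs on the reacting atoms. The first partner is `COC(=O)[C:6](C)=[N+:9]=[N-:2]`. Its carbon C6 carries a methyl group and a methyl ester group, and it is joined to N9, which bears the formal positive charge. N9 in turn is joined to the terminal N2, which bears the formal negative charge. The second partner is `Cl[C:3]#[CH:1]`, an alkyne with a chlorine atom on C3 and a hydrogen atom on C1.

What has to happen? The product is `COC(=O)[C@:6]1(C)[N:9]=[N:2][CH:1]=[C:3]1Cl`. Two new bonds appear in it: C6-C3 forms, and N2-C1 forms. So the chlorine-bearing carbon ends up next to the carbon with the methyl and the ester group, and the carbon with the hydrogen ends up on nitrogen. The triple bond C3-C1 drops to a double bond. C6-N9 drops to a single bond. The ring of the drawn product has five members, and C6 has become a stereocentre with four different neighbours.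

That leaves you with questions which the drawing cannot settle. Where on the path does the transition state lie? How high is it? And how far has each of the two new bonds come at a given point?

Two conventions before we walk. For every statement on how far a bond has come, the bond orders are of Wiberg's kind, in the IAO basis. For the energies, unless something else is named, an energy here is an electronic energy at B3LYP-D3(BJ)/def2-SVP in the gas phase, and a barrier is counted from the complex of the two partners.

Now walk from the reactant end. Watch the two gaps, one between the carbons and one between nitrogen and carbon: at 24% of the stretch of the path in which the bonds change the electronic energy at B3LYP-D3(BJ)/def2-SVP in the gas phase is 18.3 kcal/mol above the complex of the two partners, with C6-C3 at 2.35 Å (bond order 0.20), N2-C1 at 2.32 Å (0.21).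

Where is the top? In the calculation, the transition state lies at 31% of the stretch of the path in which the bonds change. And what kind of position is that? Judged by how far the bond changes have come, the transition state is early. The five reacting atoms form a ring of five atoms there, with the ester's carbonyl group s-trans to the C6-N9 bond. How high is it? The climb comes out as a barrier in electronic energy above the complex of the two partners at B3LYP-D3(BJ)/def2-SVP in the gas phase that comes to 18.9 kcal/mol. A second energy on the same geometry yields a barrier in electronic energy above the complex of the two partners at ωB97M-V/def2-TZVP//B3LYP-D3(BJ)/def2-SVP in the gas phase that comes to 21.1 kcal/mol.

Is there a resting place on the way? The path runs in one stage.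

Next, ask of each new bond where it passes the midpoint of its own change. For the carbon-carbon bond, C6-C3 reaches half of its change at 46% of the stretch of the path in which the bonds change. For the nitrogen-carbon bond, N2-C1 reaches half of its change at 52% of that stretch.

Go on toward the product end and look once again at the same two distances and at the energy beside them: at 74% of the stretch of the path in which the bonds change the electronic energy at B3LYP-D3(BJ)/def2-SVP in the gas phase is 13.1 kcal/mol below the complex of the two partners, with C6-C3 at 1.74 Å (bond order 0.83), N2-C1 at 1.84 Å (0.79).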